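Bonds that change, read off the drawing: `CC(N)[NH:9][C:2](=O)[C:1](C)(C)C>>C[CH:1](C)C.CC(N)[N:9]=[C:2]=O`. The reactant is an amide. Its carbonyl carbon C2 carries the tert-butyl group through the quaternary carbon C1, and its nitrogen N9 carries H9 and an aminoethyl group. N9-H9 breaks, C1-C2 breaks, and C1-H9 forms. H9 ends up on C1, which gives isobutane, and the N9, C2, oxygen unit is drawn as an isocyanate with N9-C2 as a double bond. The reacting atoms H9, N9, C2 and C1 close a ring of four atoms at the transition state. Note on the isobutane and the isocyanate: at the product end of the path the product molecules lie side by side in one complex.

Reactant end of the path, transition state, product end: in that order, the Wiberg orders (IAO basis, at B3LYP-D3(BJ)/def2-SVP) of the bonds that change: C1-H9 0.00, 0.30, 0.93; N9-H9 0.90, 0.35, 0.00; C1-C2 0.92, 0.41, 0.00; N9-C2 1.26, 1.52, 2.01.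

N9-H9 is the amide nitrogen-hydrogen bond, and C1-H9 is the new bond from the quaternary carbon of the tert-butyl group to that same hydrogen; both share H9. In the calculation, of the bonds that form or break, N9-H9, which breaks, has come furthest at the transition state, 61% of its change in bond order, and C1-H9, which forms, least, 33%. The third bond counted is C1-C2, the link between the tert-butyl carbon and the carbonyl carbon, and the synchronicity at the transition state is 0.83: it is counted only over the bonds that form or break (C1-H9, N9-H9 and C1-C2), not over those that only change their order, and 1 would mean that all of them have gone through the same share of their change in bond order.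

The IAO charges on the named atoms, at B3LYP-D3(BJ)/def2-SVP, in e, each at the reactant end of the path, at the transition state and at the product end: H9 0.26, 0.31, 0.11; N9 -0.34, -0.45, -0.34; C2 0.41, 0.44, 0.48; C1 0.02, -0.11, -0.07.

N9 is the amide nitrogen, placed between the carbonyl carbon C2 and the carbon of the aminoethyl group. It is one end of N9-H9, the breaking bond named above, and one end of N9-C2. For this atom the computed charges show that N9 is more negative at the transition state than at either end of the path: by 0.11 e than at the reactant end, by 0.11 e than at the product end.

C1 is the quaternary carbon with three methyl groups, one end of C1-H9 and one end of C1-C2. C1 and N9 are the two ring atoms bonded to H9, one at each end of the path, and both are neighbours of C2. Across the four named atoms, among the named atoms C1 and N9 have become more negative on the way to the transition state, by 0.13 e and 0.11 e, more than any other.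

Passing H9 from N9 to C1 through the ring of four atoms comes with an 86.9 kcal/mol barrier in electronic energy above the minimum at the reactant end of the path at ωB97M-V/def2-TZVP//B3LYP-D3(BJ)/def2-SVP in the gas phase.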